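For the reaction `CC/[CH:5]=[N+:7](\C)[CH2-:2].CO/[CH:4]=[CH:1]/C>>CC[C@H:5]1[N:7](C)[CH2:2][C@@H:1](C)[C@@H:4]1OC`, how high is the barrier, how long are C5-C4 and C2-C1 at the transition state, and where along the path does that transition state stand?

Looking at the structures, the forecaster reasoned that the three-atom unit on C2, N7 and C5 lacked any electron-withdrawing anchor, since it carried only a methyl on nitrogen and an ethyl on C5. Its filled frontier orbital should therefore sit high in energy.

The step drawn here, read from left to right, is a 1,3-dipolar cycloaddition of an azomethine ylide to an alkene.

Partner A is `[CH2-:2]/[N+:7](C)=[CH:5]/CC`, which bears C2, C5 and N7, and partner B is `C/[CH:1]=[CH:4]/OC`, which bears C1 and C4. Read from the drawing, C5 bears an ethyl group, N7 a methyl group, C1 a methyl group and C4 a methoxy group. Two bonds form, C5-C4 and C2-C1, and no bond breaks. C5-N7 drops to a single bond, C4-C1 drops to a single bond, and the product is a five-membered ring made of N7, C2, C1, C4 and C5.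

The forecaster reasoned that the methoxy group on C4 pushed density into the double bond of partner B. The forecaster judged that a high-lying dipole meeting an electron-rich alkene was a mismatched pairing. That mismatch should raise the barrier above that of the same dipole with an activated alkene, but a dipole of this unstabilised kind should remain very reactive.

For the two forming bonds, the forecaster expected unequal progress. The forecaster reasoned that C2 was the unsubstituted end of the dipole and its most nucleophilic end, and that C1 was the alkene carbon remote from oxygen, where the forecaster mistakenly took the empty orbital of partner B to be concentrated; in an enol ether that orbital is larger on the carbon bearing oxygen, here C4. On the forecaster's premise, the C5-C4 contact should be less favoured electronically, since C5 would carry the ethyl group and C4 the methoxy group. C2-C1 should therefore be the shorter and more developed of the two bonds at the transition state, and C5-C4 should be the longer one.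

The forecaster reasoned that a strongly exothermic reaction should place the transition state before the midpoint of the path. The forecaster concluded that the transition state would be early, with both bonds still long beside the final single bonds.

What does the climb to the saddle point cost? What follows is electronic energy at ωB97M-V/def2-TZVP on geometries from B3LYP-D3(BJ)/def2-SVP in the gas phase, with each barrier counted from the separated molecules, wherever nothing else is named. The path computed for this step runs through the endo saddle point, though the exo one is lower in energy. Endo and exo go by the alkene's methyl group here, and not by its ether group. Level after level on the same structures (the saddle point and the minima on both sides, from B3LYP-D3(BJ)/def2-SVP), the barrier in electronic energy above the separated molecules in the gas phase reads 2.7 kcal/mol at M06-2X/def2-TZVP, 2.3 kcal/mol at ωB97X-D/6-311+G(d,p) and 2.4 kcal/mol at ωB97M-V/def2-TZVP. The blind forecast of 9.5 kcal/mol for the barrier in electronic energy above the separated molecules at ωB97M-V/def2-TZVP//B3LYP-D3(BJ)/def2-SVP in the gas phase proved 7.1 kcal/mol too high.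

Reaching the saddle point has its price for both molecules: the electronic distortion energy of partner A at B3LYP-D3(BJ)/def2-SVP in the gas phase, 6.9 kcal/mol, and that of partner B, 6.7 kcal/mol, are about the same. Set against that stands an electronic interaction energy of -14.4 kcal/mol between the two distorted partners at the transition state at B3LYP-D3(BJ)/def2-SVP in the gas phase. Beyond the saddle point lies the ring, with a reaction energy that comes to -76.4 kcal/mol in electronic energy between the separate, relaxed molecules of the two sides at ωB97M-V/def2-TZVP//B3LYP-D3(BJ)/def2-SVP in the gas phase.

How long are the two new contacts at the saddle point? The optimised structure has a C5-C4 distance of 2.41 Å at the transition state. The forecast of 2.40 Å for C5-C4 proved 0.01 Å too short, which counts as a hit. The second new contact comes in as a C2-C1 distance of 2.43 Å. The forecast of 2.20 Å for C2-C1 proved 0.23 Å too short. The finished ring has a C5-C4 distance of 1.55 Å at the product end of the path and a C2-C1 distance of 1.55 Å.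

What remains is the position of the saddle point on the path, and for that the bonds themselves are the thing to read. By bond order is meant the Wiberg bond order in the IAO basis, by charge the IAO charge, at B3LYP-D3(BJ)/def2-SVP. The two new contacts carry a bond order of 0.26 for C5-C4 at the transition state and a bond order of 0.28 for C2-C1. The bonds of the starting molecules stand at a bond order of 1.31 for C5-N7, a bond order of 1.56 for C4-C1 and a bond order of 1.29 for C2-N7.

The motion across the saddle point comes with a single imaginary frequency of 352i cm-1. Of the stretching of the two forming bonds in the imaginary mode, C5-C4 makes up 42%, and of the stretching of the two forming bonds in the imaginary mode, C2-C1 makes up 58%.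

Bond by bond, along the path the bonds change in one stage. On the forming side, C5-C4 stands at 27% of its change in bond order at the transition state, and C2-C1 stands at 28% of its change in bond order. At the transition state, C2-C1 and C5-C4 are about equally far along, and the calculation assigns a synchronicity of 0.98 at the transition state. On average the two forming bonds stand at 28% of their change in bond order at the transition state. The blind forecast that the transition state would be early holds: the saddle point is early.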